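Which bonds have to be made and broken to get across `C[Si](C)(C)[C-:6]([CH:1]=[CH2:4])[N+:5](C)=[CH2:9]>>C[Si](C)(C)[C:6]1=[CH:1][CH2:4][CH2:9][N:5]1C`? As drawn, from left to right, this step is a 1,5-electrocyclisation of a C-vinyl azomethine ylide. You make one new bond, C9-C4, and it joins the two methylene ends of the reactant. Does any pair of atoms come apart? None does; the other changes are changes of bond type. N5-C9 drops to a single bond. C1-C4 drops to a single bond. C6-C1 rises to a double bond. What is the molecule on the left? It is an open chain of five atoms, C4, C1, C6, N5 and C9, with a formal minus charge on C6 and a formal plus charge on N5. C6 carries a trimethylsilyl group, and N5 carries a methyl group. C1 carries one hydrogen, while C4 and C9 carry two each. And the molecule on the right? It is a five-membered ring with one nitrogen in it. Where does that nitrogen end up? N5 is bonded to C6, C9 and its methyl group, and you find no formal charge on any atom of the product.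

Both levels are run on one set of geometries, from B3LYP-D3(BJ)/def2-SVP; a reaction energy is the difference between the reactant and the product, each at its lowest located minimum; electronic energies in the gas phase are used throughout. At B3LYP-D3(BJ)/def2-SVP this step's reaction energy is -41.0 kcal/mol; at B3LYP-D3(BJ)/def2-TZVP it is -38.5 kcal/mol: a shift of +2.5 kcal/mol. Within the class, over 124 counted steps, the median shift is +2.9 kcal/mol, with eight of ten between +2.3 kcal/mol and +3.9 kcal/mol; among those counted, this step lies inside that span. Given a further step of the class, add 2.9 kcal/mol to its reaction energy at B3LYP-D3(BJ)/def2-SVP to estimate the one at B3LYP-D3(BJ)/def2-TZVP, allowing 1.0 kcal/mol, that span's farthest reach from its median; the margin is on the shift between the two levels alone, not on how accurate either level is. Applied to this step, the rule turns -41.0 kcal/mol into -38.1 kcal/mol (plus 2.9 kcal/mol); at B3LYP-D3(BJ)/def2-TZVP the calculation gives -38.5 kcal/mol, 0.4 kcal/mol away, inside the margin.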